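Take the reaction as drawn, `[CH3:5][OH:3].CC(C)(c1cccc(F)c1)[CH:8]=[O:2]>>[CH2:5]=[O:3].CC(C)(c1cccc(F)c1)[CH2:8][OH:2]`, and name the bonds that have to be made and broken: H5-C8 and H3-O2 are made, H5-C5 and O3-H3 are broken. As drawn, from left to right, this step is an uncatalysed transfer of two hydrogens from an alcohol to a carbonyl group.

What are the two molecules? On the left you have methanol, `[CH3:5][OH:3]`, which is the alcohol, and `CC(C)(C=O)c1cccc(F)c1`, an aldehyde, which carries the carbonyl group. Look at methanol. C5 is its carbon: it bears H5, two further hydrogens with no labels, and O3, and O3 bears H3. Both hydrogens that move start on neighbouring atoms of one molecule, one on carbon and one on oxygen.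

Now the aldehyde. C8 is the carbonyl carbon, double-bonded to O2, and it bears one hydrogen of its own. What else sits on C8? A quaternary carbon carrying two methyl groups and a benzene ring, and that ring of six carbons has a fluorine atom meta to the quaternary carbon. None of the bonds of these groups stands among the changes.

Where does each hydrogen go? H5 passes from C5 to C8, and H3 passes from O3 to O2. C5-O3 rises to a double bond, and C8-O2 drops to a single bond. What do you have on the right? Formaldehyde, `[CH2:5]=[O:3]`, and a new alcohol, `CC(C)([CH2:8][OH:2])c1cccc(F)c1`, in which C8 now bears the former H5 and O2 bears the former H3.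

Gas phase, electronic energies, barriers from the separated molecules; the geometries come from B3LYP-D3(BJ)/def2-SVP. This step's barrier reads 21.6 kcal/mol at B3LYP-D3(BJ)/def2-SVP and 30.6 kcal/mol at ωB97M-V/def2-TZVP, a move by +9.0 kcal/mol. Eight of ten of the 38 steps of its class computed alike show a move between +8.6 kcal/mol and +10.0 kcal/mol, with a median of +9.0 kcal/mol: this step lies inside that span. A next step of this class computed alike: its barrier at B3LYP-D3(BJ)/def2-SVP plus the class's median, give or take 1.0 kcal/mol, is what to expect at ωB97M-V/def2-TZVP: it held in eight of ten or more of these steps. For this step the sum is 30.6 kcal/mol and the barrier at ωB97M-V/def2-TZVP 30.6 kcal/mol: 0.0 kcal/mol apart, within the allowance.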